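`N[c:6]1[cH:5]o[c:8](O)[c:1]1N`

One new bond forms in this reaction, C8-C5, and nothing breaks outright. Which other reactions change the same bonds, and how much do they tell us about this one before its own saddle point is known? To ask that properly, start with the drawings.

The reactant `N[c:6]1[cH:5]o[c:8](O)[c:1]1N` is a furan ring of five atoms. C8 and C5 are the two carbons that flank the ring oxygen. C8 bears a hydroxyl group and C5 a hydrogen. The other two ring carbons, C1 and C6, bear an amino group apiece. In the product `N[C:6]1=[C:1](N)[C:8]2(O)O[CH:5]21` the two carbons next to oxygen are tied to one another. C8-C5 forms, so the oxygen now bridges two bonded carbons as an epoxide, and C8, C1, C6 and C5 make up a cyclobutene fused to it. The carbon skeleton has to adjust along the way. C8-C1 drops to a single bond, C1-C6 rises to a double bond, and C6-C5 drops to a single bond. The reacting atoms C5 and C8 at the transition state form a ring of three atoms with the bridging oxygen.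

A flat furan is traded for two small fused rings. How high is the climb, and where does the product end up? For the energies, what follows is electronic energy at ωB97M-V/def2-TZVP on geometries from B3LYP-D3(BJ)/def2-SVP in the gas phase wherever nothing else is named, with each barrier counted from the minimum at the reactant end of the path. For this ring closure the calculation finds a barrier of 77.1 kcal/mol in electronic energy above the minimum at the reactant end of the path at ωB97M-V/def2-TZVP//B3LYP-D3(BJ)/def2-SVP in the gas phase. Across the whole step it comes to a reaction energy of 54.6 kcal/mol in electronic energy between the minima at the two ends of the path at ωB97M-V/def2-TZVP//B3LYP-D3(BJ)/def2-SVP in the gas phase. As for where the saddle point lies along the path, the transition state is central.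

Now back to the opening question: what is the group of relatives to compare with?

The class is defined by the bonds that form and change their bond order (C8-C5 forms, and C8-C1 and C1-C6 and C6-C5 change their bond order), by one reactant molecule and by the RGD1 data set, computed anew at B3LYP-D3(BJ)/def2-SVP; nothing else is shared by rule. The numbers of the class are counted over the 39 reactions of this class from the RGD1 data set that we have computed anew, each with a path of our own that joins its two ends.

Over that set the count yields a median barrier of the class of 86.2 kcal/mol in electronic energy above the minimum at the reactant end of the path. The spread is marked at one end by a 10th-percentile barrier of the class of 75.5 kcal/mol and at the other by a 90th-percentile barrier of the class of 91.3 kcal/mol. The relatives also show a median reaction energy of the class of 57.2 kcal/mol in electronic energy.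

What does that knowledge give for our furan when it is itself kept out of the count? Here the class card's estimate of 86.3 kcal/mol for the barrier in electronic energy above the minimum at the reactant end of the path at ωB97M-V/def2-TZVP//B3LYP-D3(BJ)/def2-SVP in the gas phase, made without this reaction, came out 9.2 kcal/mol too high. How good is such an estimate across the set? The test gives a mean absolute error of 5.7 kcal/mol for the card's own estimate of the barrier in electronic energy (the median of the other members), each member left out in turn.

The geometry remains. How far apart are the two carbons when the new bond is being made? Among the relatives there is a median C8-C5 length of 1.86 Å at the transition states of the class, along with a 90th-percentile C8-C5 length of 1.94 Å. This reaction's own optimised saddle point has C8-C5 measuring 1.86 Å at the transition state, and the class card's estimate of 1.86 Å for C8-C5 at the transition state, made without this reaction, came out exactly right.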